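What stands on the atoms of `COC(OC)[C:8]1=[CH:3][CH2:6][C:4](=O)[O:1][CH2:2]1` that will react? C8 carries a dimethoxymethyl group and a double bond to C3. Next to C3 lies the methylene C6, which is joined to the carbonyl carbon C4 of the ester group. The ring oxygen O1 links C4 to the methylene C2, and C2 is joined to C8. The ring counts six atoms.

Which bonds change? The step as drawn is `COC(OC)[C:8]1=[CH:3][CH2:6][C:4](=O)[O:1][CH2:2]1>>COC(OC)[C:8]([CH:3]=[CH2:6])=[CH2:2].O=[C:4]=[O:1]`. C6-C4 and C2-O1 break. C6-C3 and C8-C2 each rise to a double bond, and C3-C8 drops to a single bond. O1-C4 rises to a double bond, which leaves the diene `C=CC(=C)C(OC)OC` and carbon dioxide `O=C=O`. The step drawn here, read from left to right, is a retro-hetero-Diels-Alder loss of carbon dioxide from a 3,6-dihydro-2-pyranone to a diene.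

What can be foreseen from the structures? Two sigma bonds would have to stretch at once, and the ring would have to flatten. The forecaster reasoned that the carbon-oxygen bond at C2 would be weaker than a carbon-carbon bond. It reasoned too that the emerging carbon dioxide would be very stable, so the barrier should sit under that of an all-carbon ring. The forecaster expected two sigma bonds to give way to two pi bonds and a conjugated diene. It thought carbon dioxide would be a poor dienophile, so the fragmentation should release energy. The sacrificed ester group and sigma bonds should hold that release in check.

How high is the climb? What follows is electronic energy at ωB97M-V/def2-TZVP on geometries from B3LYP-D3(BJ)/def2-SVP in the gas phase wherever nothing else is named, with each barrier counted from the reactant at its lowest located minimum. The calculation finds a barrier in electronic energy above the reactant at its lowest located minimum at ωB97M-V/def2-TZVP//B3LYP-D3(BJ)/def2-SVP in the gas phase that comes to 44.9 kcal/mol. The blind forecast of 39.0 kcal/mol for the barrier in electronic energy above the reactant at its lowest located minimum at ωB97M-V/def2-TZVP//B3LYP-D3(BJ)/def2-SVP in the gas phase lies 5.9 kcal/mol under the calculated value.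

And the balance between the two sides? Here the calculation arrives at a reaction energy in electronic energy between the separate, relaxed molecules of the two sides at ωB97M-V/def2-TZVP//B3LYP-D3(BJ)/def2-SVP in the gas phase that comes to 4.3 kcal/mol. Set against that figure, the blind forecast of -9.0 kcal/mol for the reaction energy in electronic energy between the separate, relaxed molecules of the two sides at ωB97M-V/def2-TZVP//B3LYP-D3(BJ)/def2-SVP in the gas phase lies 13.3 kcal/mol under the calculated value.

What becomes of the barrier beyond bare electronic energy? Adding the zero-point term brings a barrier in electronic energy with zero-point energy above the reactant at its lowest located minimum at ωB97M-V/def2-TZVP//B3LYP-D3(BJ)/def2-SVP in the gas phase that comes to 42.7 kcal/mol. Next in line stands a barrier in enthalpy above the reactant at its lowest located minimum at ωB97M-V/def2-TZVP//B3LYP-D3(BJ)/def2-SVP in the gas phase that comes to 42.7 kcal/mol. The harmonic treatment then yields a barrier in free energy (harmonic, 1 atm) above the reactant at its lowest located minimum at ωB97M-V/def2-TZVP//B3LYP-D3(BJ)/def2-SVP in the gas phase that comes to 43.3 kcal/mol. Treating the low modes after Grimme yields a barrier in free energy (low modes after Grimme, 1 atm) above the reactant at its lowest located minimum at ωB97M-V/def2-TZVP//B3LYP-D3(BJ)/def2-SVP in the gas phase that comes to 43.0 kcal/mol.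

The standard state of a free energy fixes the reference at which each species is counted, and for dissolved species that reference is a fixed molar concentration in place of a fixed gas pressure. On the molar standard state the harmonic treatment yields a barrier in free energy (harmonic, 1 M) above the reactant at its lowest located minimum at ωB97M-V/def2-TZVP//B3LYP-D3(BJ)/def2-SVP in the gas phase that comes to 43.3 kcal/mol. The Grimme treatment on that same state yields a barrier in free energy (low modes after Grimme, 1 M) above the reactant at its lowest located minimum at ωB97M-V/def2-TZVP//B3LYP-D3(BJ)/def2-SVP in the gas phase that comes to 43.0 kcal/mol.

How much hangs on the method when the structures stay as they are? Keeping the structures of the saddle point and of the minima on both sides as B3LYP-D3(BJ)/def2-SVP gave them, the barrier in electronic energy above the reactant at its lowest located minimum in the gas phase is 39.1 kcal/mol at B3LYP-D3(BJ)/def2-SVP, 46.0 kcal/mol at M06-2X/def2-TZVP, 46.5 kcal/mol at ωB97X-D/def2-SVP and 44.9 kcal/mol at ωB97M-V/def2-TZVP. In the same comparison, set against B3LYP-D3(BJ)/def2-SVP, M06-2X/def2-TZVP//B3LYP-D3(BJ)/def2-SVP raises the barrier, counted from the reactant at its lowest located minimum, by 6.9 kcal/mol, both in electronic energy in the gas phase. Likewise, set against B3LYP-D3(BJ)/def2-SVP, ωB97X-D/def2-SVP//B3LYP-D3(BJ)/def2-SVP raises the barrier, counted from the reactant at its lowest located minimum, by 7.4 kcal/mol, both in electronic energy in the gas phase.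

Does a surrounding continuum alter the barrier? Going from the gas phase to a conductor-like polarizable continuum model of toluene at B3LYP-D3(BJ)/def2-SVP, in electronic energy, moves the barrier, counted from the reactant at its lowest located minimum, by 0.5 kcal/mol, which counts as about the same. Likewise, going from the gas phase to the SMD (solvation model based on density) continuum model of toluene at B3LYP-D3(BJ)/def2-SVP, in electronic energy, moves the barrier, counted from the reactant at its lowest located minimum, by 0.1 kcal/mol, which counts as about the same. Finally, going from the gas phase to the SMD (solvation model based on density) continuum model of acetonitrile at B3LYP-D3(BJ)/def2-SVP, in electronic energy, moves the barrier, counted from the reactant at its lowest located minimum, by 0.7 kcal/mol, which counts as about the same.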